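`FC(F)(F)/[C:4]([CH:6]=[CH2:9])=[CH:5]\CCC/[CH:3]=[CH:2]/C(F)(F)F`

Note to self on this one: two bonds have to be made, C9-C2 and C5-C3, and no bond breaks outright. The step as drawn: `FC(F)(F)/[C:4]([CH:6]=[CH2:9])=[CH:5]\CCC/[CH:3]=[CH:2]/C(F)(F)F>>FC(F)(F)[C:4]1=[CH:6][CH2:9][C@H:2](C(F)(F)F)[C@H:3]2CCC[C@@H:5]12`. The step drawn here, read from left to right, is an intramolecular Diels-Alder reaction.

Left side first. C4-C5 and C6-C9 are double bonds joined through C4-C6, giving the chain C5, C4, C6, C9. C4 carries a trifluoromethyl group. C2-C3 is the third double bond, and C2 carries the second trifluoromethyl group. Three methylene groups link C3 to C5. The tether keeps C3 and C5 in one molecule, so both new bonds are made within it.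

On the right side, C4-C5 drops to a single bond, C9-C6 drops to a single bond and C2-C3 drops to a single bond. C6-C4 rises to a double bond. C4 and C2 keep their trifluoromethyl groups. C9 ends as a methylene carbon, and C2, C3 and C5 each hold one hydrogen. The ring that closes runs through C4, C6, C9, C2, C3 and C5, and the three methylene groups with C3 and C5 close a second ring. The product holds a six-membered ring fused to a five-membered ring.

That much comes from the drawing alone; the energies and distances along the path have to come from the calculation. Two conventions for everything below. Barriers are counted from the minimum at the reactant end of the path; unless something else is named they are given in electronic energy, in the gas phase, at B3LYP-D3(BJ)/def2-SVP. Bond orders are Wiberg bond orders in the IAO basis and charges are IAO charges.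

The atoms to watch are C9 and C2, and C5 and C3. At 2% of the stretch of the path in which the bonds change the electronic energy at B3LYP-D3(BJ)/def2-SVP in the gas phase is 10.4 kcal/mol above the minimum at the reactant end of the path, with C9-C2 at 2.76 Å (bond order 0.06), C5-C3 at 2.68 Å (0.05).

Where does the transition state lie? The transition state lies at 46% of the stretch of the path in which the bonds change. Judged by how far the bond changes have come, the transition state is early. How long are C9-C2 and C5-C3 at that point? At 46% of the stretch of the path in which the bonds change the electronic energy at B3LYP-D3(BJ)/def2-SVP in the gas phase is 19.4 kcal/mol above the minimum at the reactant end of the path, with C9-C2 at 2.27 Å (bond order 0.34), C5-C3 at 2.29 Å (0.32).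

How high is the barrier? The calculation gives a barrier in electronic energy above the minimum at the reactant end of the path at B3LYP-D3(BJ)/def2-SVP in the gas phase that comes to 19.4 kcal/mol. Beside it stands a barrier in electronic energy above the minimum at the reactant end of the path at ωB97M-V/def2-TZVP//B3LYP-D3(BJ)/def2-SVP in the gas phase that comes to 24.3 kcal/mol. The path has a single stage.

Now back to C9-C2 and C5-C3. At 74% of the stretch of the path in which the bonds change the electronic energy at B3LYP-D3(BJ)/def2-SVP in the gas phase is 5.4 kcal/mol above the minimum at the reactant end of the path, with C9-C2 at 1.93 Å (bond order 0.77), C5-C3 at 1.98 Å (0.74). The point at 74% of that stretch is not the path's end: its energy stands 41.8 kcal/mol above the minimum at the product end of the path. The step has a -36.4 kcal/mol reaction energy in electronic energy between the minima at the two ends of the path at B3LYP-D3(BJ)/def2-SVP in the gas phase.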